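`CC(O)[NH:9][O:8][CH3:2]`

Read the two reactants as drawn. Both are O-methyl hydroxylamines: the methyl carbon C2 sits on oxygen O8, O8 is bonded to nitrogen N9, and N9 carries one hydrogen and one further group. In `CC(O)[NH:9][O:8][CH3:2]` that group is 1-hydroxyethyl, a saturated carbon with a methyl and a hydroxyl on it. In `C=C[NH:9][O:8][CH3:2]` it is vinyl, with the carbon-carbon double bond directly attached to N9. Nothing else is changed. The varied group sits on N9 itself, an atom that takes on a bond, and one atom away from O8.

The step has the same outline in both members. C2-O8 breaks and C2-N9 forms, while O8 and N9 stay bonded to each other. The products, `C[C@H](O)[N@@H+:9]([O-:8])[CH3:2]` and `C=C[N@H+:9]([O-:8])[CH3:2]`, are drawn with a formal positive charge on N9 and a formal negative charge on O8. For the 1-hydroxyethyl member the whole change is `CC(O)[NH:9][O:8][CH3:2]>>C[C@H](O)[N@@H+:9]([O-:8])[CH3:2]`.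

What would a chemist make of the swap with only the drawings at hand? The forecaster reasoned that the vinyl group shares the nitrogen lone pair with the double bond, enamine fashion. It reasoned that this sharing would steady the reactant and would be given up once the nitrogen commits that pair to the methyl carbon. The vinyl member should then have the taller barrier. For the 1-hydroxyethyl member the forecaster argued that a saturated carbon would leave the lone pair available. The forecaster thought that the nearby hydroxyl hydrogen could lean toward the oxygen as negative charge gathers there. Both arguments were expected to point the same way, toward a difference of moderate size.

For the energies, the level is B3LYP-D3/TZVP in the gas phase and the energies are given in electronic energy, unless something else is named; a barrier is counted from the reactant as the data set optimised it on its own. The energies are the RGD1 data set's own, at B3LYP-D3/TZVP; the set assigned each saddle point to its reaction with a trained classifier and reports no path followed from any of them at a DFT level; bond orders and charges are ours, at B3LYP-D3(BJ)/def2-SVP on the data set's geometries. On which member it is: the blind forecast that the 1-hydroxyethyl member would have the lower barrier holds: the barrier in electronic energy at B3LYP-D3/TZVP in the gas phase (above the reactant as the data set optimised it on its own) for the 1-hydroxyethyl member, 67.4 kcal/mol, is lower than that for the vinyl member, 72.4 kcal/mol. As for the size of the difference, the blind forecast of 3.0 kcal/mol for the gap by which the 1-hydroxyethyl member would lie below the other, both barriers taken in electronic energy at B3LYP-D3/TZVP in the gas phase (above the reactant as the data set optimised it on its own), came out 2.0 kcal/mol too small, which counts as a hit. Between the two members, the barrier in electronic energy at B3LYP-D3/TZVP in the gas phase (above the reactant as the data set optimised it on its own) of the 1-hydroxyethyl member lies 5.0 kcal/mol below that of the vinyl member.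

Now the saddle points themselves. A word on the yardstick: the bond orders are of Wiberg's kind, in the IAO basis, at B3LYP-D3(BJ)/def2-SVP on the data set's geometries. The group sits on N9. The bond to ask about next is C2-N9, and then C2-O8. Set side by side, the two members are about the same in the C2-N9 distance, the C2-O8 distance, the mean share of their change in bond order that the two forming and breaking bonds have made and the synchronicity, all at the transition state. On where the saddle point lies between the two sides, the transition state is central in both members.

That leaves the product side, where the drawn charges sit on N9 and O8, next to the varied group. In the calculation, the reaction energy in electronic energy at B3LYP-D3/TZVP in the gas phase (between the molecules of the two sides, each as the data set optimised it on its own) for the 1-hydroxyethyl member, 4.4 kcal/mol, is lower than that for the vinyl member, 18.3 kcal/mol.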